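`F/[CH:7]=[CH:5]/[CH:8]=[CH:2]/CCC/[CH:4]=[CH:9]/Cl`

What is the barrier of the ring closure below, and which numbers can stand for it? On the reacting atoms as drawn, a fluorine sits on C7 and a chlorine on C9, and a chain of three methylene groups joins C2 to C4. The reaction is `F/[CH:7]=[CH:5]/[CH:8]=[CH:2]/CCC/[CH:4]=[CH:9]/Cl>>F[C@@H:7]1[CH:5]=[CH:8][C@@H:2]2CCC[C@H:4]2[C@@H:9]1Cl`. The reactant carries a conjugated pair of double bonds, C7-C5 and C8-C2, and a separate double bond, C9-C4. The new bonds C7-C9 and C2-C4 form. C5-C8 rises to a double bond, while C7-C5, C8-C2 and C9-C4 each drop to a single bond. The product has a six-membered ring fused to a five-membered ring. The step drawn here, read from left to right, is an intramolecular Diels-Alder reaction. The saddle point on this path is trans.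

The forecaster reasoned that the fluorine on C7 should slightly lower the diene's donor character and add repulsion toward the chlorine. The forecaster reasoned that the chlorine on C9 should polarize the dienophile in a helpful direction. The forecaster concluded that these effects would roughly cancel, so that the barrier should lie close to that of the plain triene without halogens. The forecaster reasoned that turning two carbon-carbon pi bonds into two sigma bonds should carry the step downhill. The forecaster judged that the trans fusion should be comfortable and that halogens on saturated carbons would change little.

Unless something else is named, an energy here is an electronic energy at ωB97M-V/def2-TZVP on geometries from B3LYP-D3(BJ)/def2-SVP in the gas phase and a barrier is counted from the reactant at its lowest located minimum. The calculation arrives at a barrier that comes to 30.4 kcal/mol above the reactant at its lowest located minimum, in electronic energy at ωB97M-V/def2-TZVP//B3LYP-D3(BJ)/def2-SVP in the gas phase. The blind forecast of 27.0 kcal/mol for the barrier in electronic energy above the reactant at its lowest located minimum at ωB97M-V/def2-TZVP//B3LYP-D3(BJ)/def2-SVP in the gas phase turned out 3.4 kcal/mol too low.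

The reactant is one molecule, so no separated partners enter the count. The count can still start from different minima of that molecule. A second starting point gives a barrier that comes to 27.6 kcal/mol above the minimum at the reactant end of the path, in electronic energy at ωB97M-V/def2-TZVP//B3LYP-D3(BJ)/def2-SVP in the gas phase.

The next question is the level of theory, with the geometries left unchanged. On that question, the barrier in electronic energy above the reactant at its lowest located minimum in the gas phase, always with the saddle point and the minima on both sides as optimised at B3LYP-D3(BJ)/def2-SVP, comes to 25.8 kcal/mol at B3LYP-D3(BJ)/def2-SVP, 33.1 kcal/mol at B3LYP/6-31G(d), 25.7 kcal/mol at B3LYP-D3(BJ)/6-31G(d) and 30.4 kcal/mol at ωB97M-V/def2-TZVP. Two of these values can be set against the level that produced the geometries. Set against B3LYP-D3(BJ)/def2-SVP, B3LYP/6-31G(d)//B3LYP-D3(BJ)/def2-SVP raises the barrier, counted from the reactant at its lowest located minimum, by 7.3 kcal/mol; both barriers are in electronic energy in the gas phase. Set against B3LYP-D3(BJ)/def2-SVP, B3LYP-D3(BJ)/6-31G(d)//B3LYP-D3(BJ)/def2-SVP moves the barrier, counted from the reactant at its lowest located minimum, by 0.1 kcal/mol: the two values count as about the same; both barriers are in electronic energy in the gas phase.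

Solvent comes in last, through four continuum treatments. The barrier, counted from the reactant at its lowest located minimum, moves by 0.5 kcal/mol on the way from the gas phase into a conductor-like polarizable continuum model of acetonitrile, at B3LYP-D3(BJ)/def2-SVP, in electronic energy: the two values count as about the same, and the barrier, counted from the reactant at its lowest located minimum, moves by 0.8 kcal/mol on the way from the gas phase into the SMD (solvation model based on density) continuum model of acetonitrile, at B3LYP-D3(BJ)/def2-SVP, in electronic energy: the two values count as about the same. The barrier, counted from the reactant at its lowest located minimum, moves by 0.2 kcal/mol on the way from the gas phase into a conductor-like polarizable continuum model of toluene, at B3LYP-D3(BJ)/def2-SVP, in electronic energy: the two values count as about the same, and the barrier, counted from the reactant at its lowest located minimum, moves by 0.2 kcal/mol on the way from the gas phase into the SMD (solvation model based on density) continuum model of toluene, at B3LYP-D3(BJ)/def2-SVP, in electronic energy: the two values count as about the same.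

The step ends with a reaction energy of -37.0 kcal/mol between the reactant and the product, each at its lowest located minimum, in electronic energy at ωB97M-V/def2-TZVP//B3LYP-D3(BJ)/def2-SVP in the gas phase. The blind forecast of -40.0 kcal/mol for the reaction energy in electronic energy between the reactant and the product, each at its lowest located minimum at ωB97M-V/def2-TZVP//B3LYP-D3(BJ)/def2-SVP in the gas phase turned out 3.0 kcal/mol too low. The path shows a reaction energy of -33.7 kcal/mol between the minima at the two ends of the path, in electronic energy at ωB97M-V/def2-TZVP//B3LYP-D3(BJ)/def2-SVP in the gas phase. It also shows a reaction energy of -27.9 kcal/mol between the minima at the two ends of the path, in electronic energy at B3LYP-D3(BJ)/def2-SVP in the gas phase.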